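The bonds at stake in `O=C(C1CC[C:4](=[O+:1][O-:8])CC1)C(F)(F)F>>O=C(C1CC[C:4]2(CC1)[O:1][O:8]2)C(F)(F)F` are C4-O8, which forms, and C4-O1, which drops to a single bond. As drawn, from left to right, this step is a closure of a carbonyl oxide to a dioxirane. The drawn reactant has a formal positive charge on O1 and a formal negative charge on O8, with O1 standing between C4 and O8; the drawn product carries neither charge. The oxygen-oxygen bond is drawn single on both sides. The product holds a three-membered ring of one carbon and two oxygen atoms, and that carbon is also a member of the six-membered carbocycle. C4 has two ring methylene groups as neighbours and bears no hydrogen. The ketone with its trifluoromethyl group stands on the ring carbon opposite C4, away from the reacting atoms.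

The drawing leaves several questions open. How close does O8 stand to C4 at the transition state? How far has each of the two bonds moved there? Does charge shift on the two atoms of the new bond? How high is the barrier on the way to the ring, and where does the step end?

The optimised structure places C4-O8 at 2.04 Å at the transition state, and the closed ring comes with C4-O8 at 1.39 Å at the product end of the path. Charges are IAO charges and bond orders are Wiberg bond orders in the IAO basis, at B3LYP-D3(BJ)/def2-SVP. The forming bond shows a C4-O8 bond order of 0.33 at the transition state, and the bond drawn double in the reactant shows a C4-O1 bond order of 1.37. On the scale from reactant to product, C4-O8 stands at 5% of its change in bond order. The transition state is early, and the path has a single stage.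

The charges are best read in pairs, atom by atom. The ring carbon has a charge of 0.30 e on C4 at the reactant end of the path and a charge of 0.43 e on C4 at the transition state. Its partner in the new bond has a charge of -0.46 e on O8 at the reactant end of the path and a charge of -0.45 e on O8 at the transition state.

That leaves the energies of the ring closure. Unless the sentence names something else, read every energy as electronic energy with zero-point energy at ωB97M-V/def2-TZVP on geometries from B3LYP-D3(BJ)/def2-SVP in the gas phase and every barrier as measured from the minimum at the reactant end of the path. The calculation gives a barrier of 19.9 kcal/mol at ωB97M-V/def2-TZVP//B3LYP-D3(BJ)/def2-SVP in the gas phase, in electronic energy with zero-point energy, above the minimum at the reactant end of the path. The step as a whole ends with a reaction energy of -22.3 kcal/mol at ωB97M-V/def2-TZVP//B3LYP-D3(BJ)/def2-SVP in the gas phase, in electronic energy with zero-point energy, between the minima at the two ends of the path.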